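Where along its path does the saddle point of this step lie, and how does that position stand among the steps of its class? The answer begins at the reactant end of the path, before any bond has started to change. The step as drawn is `C[Se@@:6]([CH2:5][CH:4]=[CH2:8])=[O:7]>>C[Se:6][O:7][CH2:8][CH:4]=[CH2:5]`. As drawn, from left to right, this step is a [2,3]-sigmatropic rearrangement of an allylic sulfoxide or selenoxide (the Mislow-Evans type).

The left side is a selenoxide. Se6 carries three groups: a methyl group, the oxygen O7, drawn with a double bond, and an allyl chain attached through C5. Se6 is drawn as a stereocentre, and no formal charge appears on either side of the reaction. O7 is bonded to Se6 alone. The chain runs from C5 to C4 and ends at C8. C5 is a methylene carbon bearing two hydrogens besides its bonds to Se6 and C4. C4 bears one hydrogen, and C8 is a terminal methylene carbon, joined to C4 by the double bond. The three chain carbons carry no substituent other than hydrogen, and the methyl group on Se6 stands outside the bonds that change.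

Comparing the two sides gives the changes. One new bond, C8-O7, forms, and one bond, C5-Se6, breaks. Se6-O7 drops to a single bond. C8-C4 also drops to a single bond, and C4-C5 rises to a double bond.

The right side is an open chain with O7 between Se6 and C8. Se6 now holds two groups, the methyl group and O7, and is drawn with no stereo mark. C8 is a methylene carbon bonded to O7 and C4. C4 still bears its one hydrogen, and C5 is now the terminal methylene carbon of the double bond. Oxygen has therefore arrived at the opposite end of the chain from the carbon that selenium held.

At the saddle point, the reacting atoms C4, C5, Se6, O7 and C8 form a ring of five atoms. All five bonds of that ring appear among the bonds that change.

A bond's progress is the share made of its change in Wiberg bond order from end to end of the path; the energies, electronic, in the gas phase, at B3LYP-D3(BJ)/def2-SVP, count from the minimum at the reactant end of the path. The barrier comes to 9.0 kcal/mol, the reaction energy to -18.1 kcal/mol. At the saddle point C8-O7 measures 2.12 Å (bond order 0.34) and C5-Se6 measures 2.49 Å (bond order 0.43). At the saddle point the two forming and breaking bonds have come 39% of their way on the mean; its class, 43 steps computed alike, has a median of 45%, with eight of ten from 39% to 48%: this step lies at the lower edge of that span, within a point of its end. Halved at the median of their reaction energies, -10.6 kcal/mol, these steps show a median of 42% at the saddle points of the more downhill half and of 47% in the other half: in this class the bonds have come less far at the saddle points of the more downhill steps; this step is of the more downhill half. Three classes computed alike, in the order of their median reaction energies, each with that median and with the median of how far the bonds have come at its saddle points: an epoxidation of an alkene by a peracid (the Prilezhaev reaction), 176 steps: -53.6 kcal/mol, 27%; this step's class, 43 steps: -10.6 kcal/mol, 45%; a retro-Diels-Alder loss of an alkyne from a 7-oxanorbornadiene to a furan, 181 steps: +11.1 kcal/mol, 60%. A next step of this step's class has 6 points to allow for around the class's median: eight of ten or more of its steps keep within that; less far the more downhill that next step is. At the more reliable ωB97M-V/def2-TZVP the median reaction energy for this step's class would be about -2 kcal/mol in place of -10.6 kcal/mol.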